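`O=[C:11]1[O:8][C@@H:1]2[CH:4]=[CH:10][C@@:7]1(Cl)[C:9](C(F)F)=[CH:2]2`

A chlorine atom on C7 and a difluoromethyl group on the neighbouring C9 are the two groups other than hydrogen on the carbon skeleton in the reaction as drawn, `O=[C:11]1[O:8][C@@H:1]2[CH:4]=[CH:10][C@@:7]1(Cl)[C:9](C(F)F)=[CH:2]2>>O=[C:11]=[O:8].FC(F)[c:9]1[c:7](Cl)[cH:10][cH:4][cH:1][cH:2]1`. As drawn, from left to right, this step is a retro-Diels-Alder loss of carbon dioxide from the bicyclic adduct of a 2-pyrone and an alkyne. The reactant `O=[C:11]1[O:8][C@@H:1]2[CH:4]=[CH:10][C@@:7]1(Cl)[C:9](C(F)F)=[CH:2]2` has two bridgehead carbons, C1 and C7, joined by three bridges of two atoms each. One bridge runs through C4 and C10, which are drawn with a double bond between them. A second runs through C2 and C9, also drawn with a double bond. The third is the ester bridge of O8 and C11. Each pair of bridges closes a six-membered ring, so the bicycle holds three such rings, and one of them consists of carbon alone.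

The two bridgeheads differ in what they carry. C1 bears one hydrogen and is bonded to the ester oxygen O8, to C4 and to C2. C7 bears no hydrogen: its four bonds go to chlorine, to the carbonyl carbon C11, to C10 and to C9. C11 carries the carbonyl oxygen in addition to its bonds to O8 and C7. Of the atoms next to the bridgeheads, C2, C4 and C10 each bear one hydrogen, whereas C9 bears the difluoromethyl group, whose own carbon keeps one hydrogen and two fluorines.

Two bonds break in this step: C7-C11 and C1-O8. Both belong to the ester bridge, and their loss sets free the unit of C11, O8 and the carbonyl oxygen as `O=[C:11]=[O:8]`, in which O8-C11 rises to a double bond. The six carbons left behind make up the ring of `FC(F)[c:9]1[cH:2][cH:1][cH:4][cH:10][c:7]1Cl`. Around that ring, C7-C10, C7-C9, C4-C1 and C1-C2 gain double-bond character, while C10-C4 and C9-C2, drawn double in the reactant, become bonds of the benzene ring. No hydrogen moves in the drawn reaction: C1, C2, C4 and C10 each keep theirs. The chlorine stays on C7 and the difluoromethyl group stays on C9, so the two groups stand on neighbouring ring carbons of the product.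

Counted from the minimum at the reactant end of the path, the energies are electronic, at B3LYP-D3(BJ)/def2-SVP in the gas phase; how far a bond has come is measured by the share made of its change in Wiberg bond order from end to end of the path. 13.9 kcal/mol up to the saddle point, -57.8 kcal/mol from end to end of the path. At the saddle point C7-C11 measures 1.83 Å (bond order 0.57) and C1-O8 measures 1.87 Å (bond order 0.48). 40%: so far, on the mean, the two breaking bonds have come at the saddle point; over 372 steps of the class, computed alike, the median is 39%, and the middle eight tenths run from 36% to 41%: this step lies at the upper edge of that span, within a point of its end. Halved at the median of their reaction energies, -53.4 kcal/mol, these steps show a median of 39% at the saddle points of the more downhill half and of 39% in the other half: within a point of each other: in this class the two halves do not part; this step is of the more downhill half. Three classes computed alike, in the order of their median reaction energies, each with that median and with the median of how far the bonds have come at its saddle points: this step's own class, 372 steps: -53.4 kcal/mol, 39%; 1,493 steps of the kind a 1,3-dipolar cycloaddition of a nitrile oxide to an alkene: -34.6 kcal/mol, 26%; 81 steps of the kind a 1,5-electrocyclisation of a vinyldiazo compound to a 3H-pyrazole: -4.2 kcal/mol, 41%. In 0 of every 100 steps of this step's class the bond that stands in C7-C11's place is further along at the saddle point than the one in C1-O8's, in 83 the other way round; in 17 the two are level or no call can be made; for this step no call can be made. Within 3 points of the median of this step's class: there lie eight of ten or more of its steps, and so much a next step of the class has to allow for. At the more reliable ωB97M-V/def2-TZVP the median reaction energy for the 1,3-dipolar cycloaddition of a nitrile oxide to an alkene would be about -45 kcal/mol in place of -34.6 kcal/mol. At ωB97M-V/def2-TZVP the median reaction energy for the 1,5-electrocyclisation of a vinyldiazo compound to a 3H-pyrazole would be about -11 kcal/mol in place of -4.2 kcal/mol.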